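Let us put the molecule on the board: `c1cncc([C:4](=[CH2:10])/[CH:8]=[CH:9]\[CH:6]=[CH:3]/[CH3:2])c1`. A methyl group, C2, sits at one end of the chain, and H2 is one of its hydrogens. C2 is bonded to C3, C3 is double-bonded to C6, C6 is bonded to C9, and C9 is double-bonded to C8. C8 is bonded to C4, and C4 carries two groups: the pyridine ring and a methylene end, C10, held by a double bond. The calculation follows H2 to two different carbons, C8 and C10.

Here is one path, the one-five hydrogen shift to Z-alkene: `C=C(c1cccnc1)/[CH:8]=[CH:9]\[CH:6]=[CH:3]/[CH3:2]>>C=C(c1cccnc1)[CH2:8]/[CH:9]=[CH:6]\[CH:3]=[CH2:2]`. H2-C2 breaks and H2-C8 forms. C2-C3 and C6-C9 rise to double bonds, and C3-C6 and C9-C8 drop to single bonds. C8 ends up as a saturated carbon, and C4 keeps its double bond to C10.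

Here is the other path, the one-seven hydrogen shift to EZ-alkenes: `c1cncc([C:4](=[CH2:10])/[CH:8]=[CH:9]\[CH:6]=[CH:3]/[CH3:2])c1>>c1cncc(/[C:4]([CH3:10])=[CH:8]/[CH:9]=[CH:6]\[CH:3]=[CH2:2])c1`. H2-C2 breaks again, and this time H2-C10 forms. C2-C3 and C6-C9 rise to double bonds, and C3-C6 and C9-C8 drop to single bonds. C8-C4 rises to a double bond and C4-C10 drops to a single bond, leaving C10 as a methyl group. Both paths break H2-C2, and they differ in the carbon that receives H2.

The forecaster reasoned that the one-seven shift would run through a looser arrangement than the tight one-five shift. It argued that the conjugated triene of the one-seven product would already help at the transition state. It reasoned that the one-five product would break the conjugation between the diene and the alkene bearing the ring. The pyridine ring on C4 should help the terminus under attack on the one-seven path, and it would be a spectator on the one-five path. The forecaster expected that the one-seven path would have the lower barrier, and it guessed a figure for the gap.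

Unless something else is named, barriers are counted from the reactant at its lowest located minimum and given in electronic energy, in the gas phase, at ωB97M-V/def2-TZVP//B3LYP-D3(BJ)/def2-SVP. On the order of the two barriers, the blind forecast that the one-seven hydrogen shift to EZ-alkenes path would have the lower barrier holds: the barrier in electronic energy above the reactant at its lowest located minimum at ωB97M-V/def2-TZVP//B3LYP-D3(BJ)/def2-SVP in the gas phase on the one-seven hydrogen shift to EZ-alkenes path, 26.4 kcal/mol, is lower than that on the one-five hydrogen shift to Z-alkene path, 40.1 kcal/mol. The blind forecast of 9.0 kcal/mol for the gap by which the one-seven hydrogen shift to EZ-alkenes path would lie below the other, both barriers taken in electronic energy above the reactant at its lowest located minimum at ωB97M-V/def2-TZVP//B3LYP-D3(BJ)/def2-SVP in the gas phase, came out 4.7 kcal/mol too small.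

Now we walk each path up to its saddle point, and we want to know how far the bonds have come. By bond order is meant the Wiberg bond order in the IAO basis, at B3LYP-D3(BJ)/def2-SVP. The two paths are about the same in the mean share of their change in bond order that the two forming and breaking bonds have made and the synchronicity, all at the transition state. The transition state is central in both paths.

On the one-five path the saddle point has H2-C8 at 1.46 Å and H2-C2 at 1.43 Å at the transition state of the one-five hydrogen shift to Z-alkene path, and H2-C2 and H2-C8 are about equally far along at the transition state of the one-five hydrogen shift to Z-alkene path. Turning to the one-seven path, the saddle point shows H2-C10 at 1.37 Å and H2-C2 at 1.36 Å at the transition state of the one-seven hydrogen shift to EZ-alkenes path, and H2-C2 and H2-C10 are about equally far along at the transition state of the one-seven hydrogen shift to EZ-alkenes path.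

With both saddle points on the board, we come back to the energies. The barrier in electronic energy above the reactant at its lowest located minimum at ωB97M-V/def2-TZVP//B3LYP-D3(BJ)/def2-SVP in the gas phase of the one-seven hydrogen shift to EZ-alkenes path lies 13.7 kcal/mol below that of the one-five hydrogen shift to Z-alkene path. The one-seven hydrogen shift to EZ-alkenes path is favoured over the one-five hydrogen shift to Z-alkene path, of the paths computed. The products are next: the reaction energy in electronic energy between the reactant and the product, each at its lowest located minimum at ωB97M-V/def2-TZVP//B3LYP-D3(BJ)/def2-SVP in the gas phase on the one-five hydrogen shift to Z-alkene path, 2.7 kcal/mol, is higher than that on the one-seven hydrogen shift to EZ-alkenes path, -2.2 kcal/mol. Another pair of barriers belongs on the board: the barrier in electronic energy above the reactant at its lowest located minimum at B3LYP-D3(BJ)/def2-SVP in the gas phase on the one-seven hydrogen shift to EZ-alkenes path, 19.9 kcal/mol, is lower than that on the one-five hydrogen shift to Z-alkene path, 38.0 kcal/mol.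

We still have the breaking bond to compare. H2-C2 at the transition state of the one-seven hydrogen shift to EZ-alkenes path, 1.36 Å, is shorter than that bond at the transition state of the one-five hydrogen shift to Z-alkene path, 1.43 Å. Does the H2-C2 distance at the transition state go along with the barrier here?

In this pair the lower barrier in electronic energy above the reactant at its lowest located minimum at ωB97M-V/def2-TZVP//B3LYP-D3(BJ)/def2-SVP in the gas phase goes with the shorter H2-C2 distance at the transition state.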